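In the step `C[C@@]1(C(F)(F)F)C[C@:2]2(C)[N:1]=[CH:9][C@H:6]1[N:3]=[N:8]2>>C[C@@]1(C(F)(F)F)C[C:2](C)=[N:1][CH:9]=[CH:6]1.[N:3]#[N:8]`, a methyl group sits on C2, a hydrogen sits on C6, and the ring carbon next to C6 bears a methyl group and a trifluoromethyl group. C2 and C6 are the two bridgeheads of a bicyclic skeleton, and three bridges of two atoms each join them. One bridge is N8-N3, drawn as a double bond between two nitrogens, with N8 bonded to C2 and N3 bonded to C6. Another is the imine unit C9-N1, with N1 bonded to C2 and C9 bonded to C6. The remaining bridge is saturated: a methylene group stands on C2 and the quaternary carbon stands on C6. Any two of these bridges close a six-membered ring with the bridgeheads. Cutting C2-N8 and N3-C6 frees the nitrogen bridge as `[N:3]#[N:8]`, and N8-N3 rises to a triple bond. Two bonds break, and the drawn structures show no bond forming between atoms that were unconnected. C2 and C6 each give up a bond to nitrogen, and the imine bridge between them rearranges: C2-N1 rises to a double bond, C6-C9 rises to a double bond, and C9-N1 drops to a single bond. The organic product `C[C:2]1=[N:1][CH:9]=[CH:6][C@](C)(C(F)(F)F)C1` is a six-membered ring of C2, N1, C9, C6, the quaternary carbon and the methylene carbon. Its two double bonds are linked through C9-N1. The methyl group stays on C2, and the quaternary carbon keeps its methyl and trifluoromethyl groups. C2 and C6 are stereocentres in the reactant and double-bond carbons in the product, while the quaternary carbon is a stereocentre on both sides. All six bond changes belong to this one step.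

Each number in a solvent rests on single points at the gas-phase geometries, in electronic energy at B3LYP-D3(BJ)/def2-SVP, and is set against the gas phase; the barrier is counted from the minimum at the reactant end of the path; up to 0.5 kcal/mol counts as about the same. The calculation gives a barrier of 7.0 kcal/mol in the gas phase. In the conductor-like model acetonitrile raises the barrier by 1.5 kcal/mol and toluene raises it by 0.8 kcal/mol. In SMD acetonitrile raises the barrier by 1.9 kcal/mol and toluene raises it by 0.9 kcal/mol. The conductor-like model and SMD lie within 0.5 kcal/mol of each other in the barrier, for each solvent. Charges are IAO charges. The labelled atoms are the bridgehead carbons C2 and C6, the bridge nitrogens N3 and N8, and the imine atoms N1 and C9; at them C2-N8 and N3-C6 break, C2-N1 and C6-C9 rise to double bonds, C9-N1 drops to a single bond, and N8-N3 rises to a triple bond. At the transition state the labelled atoms bear about as much charge, signs aside, as at the reactant end of the path. Of every 100 steps computed alike whose labelled atoms bear about as much charge, signs aside, at the transition state, acetonitrile in the conductor-like model lowers the barrier in 51, leaves it about the same in 33 and raises it in 16: this step is one of the 16 with the higher barrier; in SMD acetonitrile raises this step's barrier.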